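`CC(=O)[CH:1]=[N+:9]=[N-:7].C[C:2](C)=[CH2:3]`

Look at the bonds before anything else. C1-C2 forms and N7-C3 forms; these are the two new bonds. You have two molecules, `CC(=O)[CH:1]=[N+:9]=[N-:7]` and `C[C:2](C)=[CH2:3]`, and they end as one ring compound, `CC(=O)[C@H:1]1[N:9]=[N:7][CH2:3][C:2]1(C)C`. In the diazo partner C1 carries the acetyl group and is tied to N9, which in turn is tied to the terminal N7. In the alkene C2 carries the two methyl groups and C3 is the methylene end. C1-N9 drops to a single bond, and C2-C3 drops to a single bond. At the transition state the reacting atoms C1, N9, N7, C3 and C2 form a ring of five atoms, with the acetyl carbonyl group s-trans to the C1-N9 bond.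

Now the questions. How high is the barrier of this step? Counted from where? And what does the number become when the same geometries are evaluated at other levels?

You need a convention before any energy makes sense: barriers are counted from the separated molecules; unless something else is named they are given in electronic energy, in the gas phase, at ωB97M-V/def2-TZVP//B3LYP-D3(BJ)/def2-SVP. With that fixed, the computed result for this saddle point is a 22.2 kcal/mol barrier in electronic energy above the separated molecules at ωB97M-V/def2-TZVP//B3LYP-D3(BJ)/def2-SVP in the gas phase.

Is that the one number you can quote? There is a second starting point for the count. For the same saddle point the calculation finds a 27.7 kcal/mol barrier in electronic energy above the complex of the two partners at ωB97M-V/def2-TZVP//B3LYP-D3(BJ)/def2-SVP in the gas phase. How far apart do the two zeros lie at the level of the geometry itself? Here counted from the complex of the two partners the barrier in electronic energy at B3LYP-D3(BJ)/def2-SVP in the gas phase is 7.2 kcal/mol higher than counted from the separated molecules. One caution: in a basis of this size each partner borrows the other's basis functions once the two are close, which lowers the complex and the transition state by a few kcal/mol against the separated molecules (basis-set superposition).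

Next, keep every geometry where it is and change only the level. Set side by side, the barrier in electronic energy above the separated molecules in the gas phase, always with the saddle point and the minima on both sides as optimised at B3LYP-D3(BJ)/def2-SVP, comes to 17.6 kcal/mol at B3LYP-D3(BJ)/def2-SVP, 25.0 kcal/mol at B3LYP/6-31G(d), 19.8 kcal/mol at PBE0-D3(BJ)/def2-TZVP, 24.3 kcal/mol at ωB97X-D/def2-TZVP and 22.2 kcal/mol at ωB97M-V/def2-TZVP. You can also read each level against the geometry's own. To begin, in electronic energy in the gas phase, the change from B3LYP-D3(BJ)/def2-SVP to B3LYP/6-31G(d)//B3LYP-D3(BJ)/def2-SVP raises the barrier, counted from the separated molecules, by 7.4 kcal/mol. Then in electronic energy in the gas phase, the change from B3LYP-D3(BJ)/def2-SVP to PBE0-D3(BJ)/def2-TZVP//B3LYP-D3(BJ)/def2-SVP raises the barrier, counted from the separated molecules, by 2.2 kcal/mol. Finally, in electronic energy in the gas phase, the change from B3LYP-D3(BJ)/def2-SVP to ωB97X-D/def2-TZVP//B3LYP-D3(BJ)/def2-SVP raises the barrier, counted from the separated molecules, by 6.7 kcal/mol.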